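The ring of atoms in which the bonds change can be read from the step as drawn, `[CH:1]#[N+:6][NH-:3].C/[CH:8]=[CH:4]\OC(F)(F)F>>C[C@@H:8]1[NH:3][N:6]=[CH:1][C@@H:4]1OC(F)(F)F`. At the saddle point the reacting atoms form a ring of five atoms: C1, N6, N3, C8 and C4. On the left stand two molecules. In the first, C1 is joined to N6 by a triple bond, N6 bears a positive formal charge, and N3 bears a negative one and carries a hydrogen. In the second, C4 and C8 share a double bond, C8 carries a methyl group and C4 a trifluoromethoxy group.

The step drawn here, read from left to right, is a 1,3-dipolar cycloaddition of a nitrile imine to an alkene.

Two bonds form, C1-C4 and N3-C8. C4-C8 drops to a single bond. C1-N6 is drawn as a triple bond on the left and as a double bond on the right. The product is a five-membered ring that keeps the methyl group on C8 and the trifluoromethoxy group on C4.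

The saddle point and the minima on both sides of it were optimised at B3LYP-D3(BJ)/def2-SVP, and every other level named below is a single point on those geometries. A barrier is always a barrier at some level, and the questions here concern this one saddle point alone. How high is the barrier at each level? How large is the reaction energy? How far does each single point lie from the value at the geometry's own level?

The setting, unless another is named: electronic energy, B3LYP-D3(BJ)/def2-SVP, the gas phase, with a barrier measured from the separated molecules. For the geometry's own level the calculation gives a barrier of 6.6 kcal/mol in electronic energy above the separated molecules at B3LYP-D3(BJ)/def2-SVP in the gas phase. The single point that keeps the basis set yields a barrier of 12.6 kcal/mol in electronic energy above the separated molecules at B3LYP/def2-SVP//B3LYP-D3(BJ)/def2-SVP in the gas phase. A second functional on that basis set brings a barrier of 9.5 kcal/mol in electronic energy above the separated molecules at ωB97X-D/def2-SVP//B3LYP-D3(BJ)/def2-SVP in the gas phase. The same functional on another basis set yields a barrier of 10.1 kcal/mol in electronic energy above the separated molecules at ωB97X-D/6-311+G(d,p)//B3LYP-D3(BJ)/def2-SVP in the gas phase. The remaining single point, a third functional on a basis set of its own, supplies a barrier of 7.4 kcal/mol in electronic energy above the separated molecules at M06-2X/6-31G(d)//B3LYP-D3(BJ)/def2-SVP in the gas phase.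

The reaction energies come in the same sequence of levels. The geometry's own level returns a -61.8 kcal/mol reaction energy in electronic energy between the separate, relaxed molecules of the two sides at B3LYP-D3(BJ)/def2-SVP in the gas phase. Next comes a -55.7 kcal/mol reaction energy in electronic energy between the separate, relaxed molecules of the two sides at B3LYP/def2-SVP//B3LYP-D3(BJ)/def2-SVP in the gas phase. Then stands a -70.2 kcal/mol reaction energy in electronic energy between the separate, relaxed molecules of the two sides at ωB97X-D/def2-SVP//B3LYP-D3(BJ)/def2-SVP in the gas phase. The other basis set of that pair brings a -67.1 kcal/mol reaction energy in electronic energy between the separate, relaxed molecules of the two sides at ωB97X-D/6-311+G(d,p)//B3LYP-D3(BJ)/def2-SVP in the gas phase. The remaining single point supplies a -71.6 kcal/mol reaction energy in electronic energy between the separate, relaxed molecules of the two sides at M06-2X/6-31G(d)//B3LYP-D3(BJ)/def2-SVP in the gas phase.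

How far, then, does each single point lie from the barrier at the geometry's own level? In the same sequence of levels, set against B3LYP-D3(BJ)/def2-SVP, B3LYP/def2-SVP//B3LYP-D3(BJ)/def2-SVP raises the barrier, counted from the separated molecules, by 6.0 kcal/mol; both barriers are in electronic energy in the gas phase. For the second functional on the shared basis set, set against B3LYP-D3(BJ)/def2-SVP, ωB97X-D/def2-SVP//B3LYP-D3(BJ)/def2-SVP raises the barrier, counted from the separated molecules, by 2.9 kcal/mol; both barriers are in electronic energy in the gas phase. On the other basis set of that pair, set against B3LYP-D3(BJ)/def2-SVP, ωB97X-D/6-311+G(d,p)//B3LYP-D3(BJ)/def2-SVP raises the barrier, counted from the separated molecules, by 3.5 kcal/mol; both barriers are in electronic energy in the gas phase. For the remaining single point, set against B3LYP-D3(BJ)/def2-SVP, M06-2X/6-31G(d)//B3LYP-D3(BJ)/def2-SVP moves the barrier, counted from the separated molecules, by 0.8 kcal/mol: the two values count as about the same; both barriers are in electronic energy in the gas phase.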